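Notes to self on this one: `COC(OC)c1cn[c:6]([N:9]=[N+:4]=[N-:8])[n:1]c1>>COC(OC)c1cn[c:6]2[n:9][n:4][n:8][n:1]2c1`. The forecaster's first thought on seeing the structures was that the open chain on C6 would swing round and close onto the neighbouring ring nitrogen N1.

As drawn, from left to right, this step is an azide-tetrazole ring closure.

Reading the drawing myself: the left side is a six-membered ring with two ring nitrogens, and both of them are bonded to C6. One of them is N1. C6 also carries the three-nitrogen chain, attached through N9, with N4 in the middle and N8 at the free end. Opposite C6 on the ring stands the carbon with the dimethoxymethyl group, which appears unchanged on both sides of the arrow. The right side has a five-membered ring sharing an edge with the six-membered ring. Its atoms are C6, N9, N4, N8 and N1. N1-N8 is the new bond, and it closes that ring.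

The forecaster pictured the chain bending so that N8 could reach N1. It reasoned that the lone pair on N1 would attack the terminus of the bending chain. The forecaster assumed a concerted closure through a compact transition state. It reasoned that no large charge separation would develop, and that this would keep the barrier down. The two ring nitrogens should make N1 a weaker donor, and that should push the barrier up somewhat. The forecaster expected N1-N8 at the transition state to sit roughly midway between a nonbonded contact and the finished single bond. The forecaster reasoned that bond making and the shift of electrons around the new ring would run together. It concluded that the transition state would be central.

Now the calculation, starting from the geometry. The saddle point has a single imaginary frequency of 301i cm-1, and the path has a single stage.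

The new bond comes next. The optimised saddle point has N1-N8 at 1.95 Å at the transition state. The forecast of 1.97 Å for N1-N8 proved 0.02 Å too long, which counts as a hit. Following the path on to the closed ring, the calculation has N1-N8 at 1.35 Å at the product end of the path.

Now the electrons at the saddle point. Bond orders are Wiberg bond orders in the IAO basis and charges are IAO charges, at B3LYP-D3(BJ)/def2-SVP. For the ring atom of the new bond, the calculation pairs -0.33 e on N1 at the reactant end of the path with -0.20 e on N1 at the transition state. For the free end of the chain, -0.12 e on N8 at the reactant end of the path goes with -0.06 e on N8 at the transition state.

How far have the bonds come at the saddle point? The transition state holds a bond order of 0.47 for N1-N8, beside a bond order of 1.21 for C6-N9 and a bond order of 2.08 for N4-N8. N1-N8 has covered 38% of the way to its product bond order. The blind forecast that the transition state would be central does not hold: the saddle point is early.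

That leaves the energies. For these, the setting, unless another is named: electronic energy, ωB97M-V/def2-TZVP//B3LYP-D3(BJ)/def2-SVP, the gas phase, with a barrier measured from the reactant at its lowest located minimum. Across the whole step, the calculation has a reaction energy of -0.3 kcal/mol in electronic energy between the reactant and the product, each at its lowest located minimum at ωB97M-V/def2-TZVP//B3LYP-D3(BJ)/def2-SVP in the gas phase.

Then the continuum media. The barrier, counted from the reactant at its lowest located minimum, falls by 1.7 kcal/mol on the way from the gas phase into a conductor-like polarizable continuum model of acetonitrile, at B3LYP-D3(BJ)/def2-SVP, in electronic energy. With the second model of that solvent, the barrier, counted from the reactant at its lowest located minimum, falls by 2.6 kcal/mol on the way from the gas phase into the SMD (solvation model based on density) continuum model of acetonitrile, at B3LYP-D3(BJ)/def2-SVP, in electronic energy. For the other solvent, the barrier, counted from the reactant at its lowest located minimum, moves by 0.9 kcal/mol on the way from the gas phase into a conductor-like polarizable continuum model of toluene, at B3LYP-D3(BJ)/def2-SVP, in electronic energy: the two values count as about the same. With its second model, the barrier, counted from the reactant at its lowest located minimum, falls by 1.5 kcal/mol on the way from the gas phase into the SMD (solvation model based on density) continuum model of toluene, at B3LYP-D3(BJ)/def2-SVP, in electronic energy.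

Last, the height of the climb across the functionals. With the saddle point and the minima on both sides kept as optimised at B3LYP-D3(BJ)/def2-SVP, the barrier in electronic energy above the reactant at its lowest located minimum in the gas phase comes to 24.1 kcal/mol at B3LYP-D3(BJ)/def2-SVP, 27.1 kcal/mol at M06-2X/def2-TZVP, 24.5 kcal/mol at ωB97X-D/6-311+G(d,p), 25.3 kcal/mol at ωB97X-D/def2-TZVP and 23.5 kcal/mol at ωB97M-V/def2-TZVP. The blind forecast of 23.0 kcal/mol for the barrier in electronic energy above the reactant at its lowest located minimum at ωB97M-V/def2-TZVP//B3LYP-D3(BJ)/def2-SVP in the gas phase proved 0.5 kcal/mol too low, which counts as a hit.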